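`Fc1c(F)c(F)c([C:5]#[C:2][CH2:4][B:8]2OCCO2)c(F)c1F.[CH2:1]=[O:6]>>Fc1c(F)c(F)c([C:5](=[C:2]=[CH2:4])[CH2:1][O:6][B:8]2OCCO2)c(F)c1F`

`N#Cc1cccc([C:5]#[C:2][CH2:4][B:8]2OCCO2)c1.[CH2:1]=[O:6]>>N#Cc1cccc([C:5](=[C:2]=[CH2:4])[CH2:1][O:6][B:8]2OCCO2)c1`

One class holds both reactions shown: taken from left to right as drawn, either one is a propargylboration of an aldehyde, in which the far end of the triple bond takes the carbonyl carbon over a ring of six.

The pentafluorophenyl member and the 3-cyanophenyl member have the same aldehyde on the left-hand side, formaldehyde, with C1 double-bonded to O6. Next to the aldehyde, each member has a boron compound of one common build: B8 belongs to a five-membered ring with two oxygens and two carbons, and B8 is bound to the methylene carbon C4. C4 is bound to C2, and C2 is triple-bonded to C5. The left-hand side is two molecules, and the right-hand side is one.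

The right-hand side has two bonds that the left-hand side lacks: C5-C1, a new carbon-carbon bond, and B8-O6, a new bond from boron to oxygen. The bond C4-B8 is gone. C5-C2 is drawn triple on the left and double on the right, C2-C4 rises to a double bond, and O6-C1 drops to a single bond. C5, C2 and C4 thus make an allene on the right, with C4 as its open methylene end. C1 is a methylene carbon joining C5 to O6.

The one group changed is the aryl ring on C5. In the pentafluorophenyl member, that ring has fluorine on all five free ring carbons. In the 3-cyanophenyl member, it has one cyano group, with one ring carbon between the carbon that bears it and the carbon bound to C5. On both sides of each reaction the ring is bound directly to C5, an atom whose bonds change. The fluorines and the cyano group stand further off, on the ring.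

Only the kind of energy changes; level and medium stay B3LYP-D3(BJ)/def2-SVP and the gas phase; both reaction energies are defined alike: the difference between the separate, relaxed molecules of the two sides, with the left-hand side subtracted; neither kind of energy has structures of its own: structures and harmonic frequencies are those of B3LYP-D3(BJ)/def2-SVP; a difference of 1.0 kcal/mol or less is too close to call; above that, the lower reaction energy is the more negative or less positive one; each free energy is that of ideal gases at 1 atm and 298.15 K; where two molecules become one, the free motion of two is traded for vibration in one, and the entropy so lost puts the reaction energy in free energy above the electronic one.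

The pentafluorophenyl member's reaction energy in electronic energy amounts to -48.7 kcal/mol, the 3-cyanophenyl member's to -48.9 kcal/mol, 0.2 kcal/mol from each other: no lower member is named.

In free energy, -30.7 kcal/mol is computed as the reaction energy of the pentafluorophenyl member, -32.2 kcal/mol as that of the 3-cyanophenyl member; the difference comes to 1.5 kcal/mol, and the lower value belongs to the 3-cyanophenyl member.

The 3-cyanophenyl member's reaction energy less the pentafluorophenyl member's equals the energy of an exchange on paper, in which the 3-cyanophenyl member's reaction runs forwards and the pentafluorophenyl member's backwards.

Between electronic energy and free energy the shifts in reaction energy are +18.0 kcal/mol for the pentafluorophenyl member, +16.7 kcal/mol for the 3-cyanophenyl member; that takes the difference from -0.2 kcal/mol to -1.5 kcal/mol: a change of 1.3 kcal/mol.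

For 37 counted pairs from 41 reactions of the class, this change of the kind of energy shifts a reaction energy by 16.4 kcal/mol and the difference within a pair by 1.0 kcal/mol, median sizes; in eight pairs out of ten the difference changes by at most 1.3 kcal/mol; a lower member is named in electronic energy in 26 pairs; in free energy that member stays lower in 23, gives way in none, and the call is too close in 3; the pairs counted for the class include this pair.

Given a further pair from this class, carry the difference in electronic energy over unchanged; eight times out of ten the difference in free energy lies within 1.3 kcal/mol of that; the ranking is kept in 23 of 26 ranked pairs; one reaction energy alone shifts by 16.4 kcal/mol in the median, at least double the 1.0 kcal/mol of a difference; agreement between the two settings is counted; the accuracy of the harmonic treatment is a separate matter.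

This pair's own difference changes by 1.3 kcal/mol between the two settings, within the rule's 1.3 kcal/mol; no ranking can be given in electronic energy; in free energy the 3-cyanophenyl member is the lower.

How often such an estimate holds was counted on some computed cases of the class; for further cases it may hold less often.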